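`C[C:2]1=[C:1](c2ccccc2)[C@@H:8]2CC[C@H:4]1[C:9]2=[O:5]>>C[C:2]1=[CH:4]CC[CH:8]=[C:1]1c1ccccc1.[C-:9]#[O+:5]`

`C[C:2]1=[C:1](Br)[C@H:8]2CC[C@@H:4]1[C:9]2=[O:5]>>C[C:2]1=[CH:4]CC[CH:8]=[C:1]1Br.[C-:9]#[O+:5]`

The two reactions shown share their class: either one, taken from left to right as drawn, is a cheletropic loss of carbon monoxide from a cyclic ketone to a diene.

The phenyl member and the bromo member differ in one group on C1: a phenyl group in the phenyl member, a bromine atom in the bromo member. On the left-hand side of each reaction stands one bicyclic ketone, a six-membered carbon ring spanned by a carbonyl bridge of one carbon. On the right-hand side stand two molecules: a six-membered ring with two carbon-carbon double bonds, and carbon monoxide. The bond changes are the same in both members. C8-C9 and C4-C9 break, and C9 and O5 make up the carbon monoxide. C9-O5 is drawn as a double bond on the left-hand side and as a triple bond on the right-hand side. In the ring, C1-C2 drops to a single bond, C8-C1 rises to a double bond, and C2-C4 rises to a double bond. On the left-hand side the changed group sits on C1, an end of the double bond C1-C2 and the neighbour of C8. On the right-hand side it sits on C1 as an end of the double bond C8-C1, with C2 attached by a single bond. C1 is itself an atom whose bonds change. It stands one bond from C8 and two bonds from C4, the two atoms that lose C9.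

The structures of reactants and products were optimised once, in the gas phase, and both media use them; a reaction energy is, for both members, the difference between the separate, relaxed molecules of the two sides, left-hand side subtracted from right-hand side; lower means more negative or less positive, and a lower member is named only where the two differ by more than 1.0 kcal/mol; neither the kind of energy nor the level changes: each number is an electronic reaction energy at B3LYP-D3(BJ)/def2-SVP.

The phenyl member has a reaction energy of 14.2 kcal/mol in the gas phase, the bromo member one of 12.5 kcal/mol: a difference of 1.7 kcal/mol, and the bromo member lies lower.

The reaction energies in a conductor-like polarizable continuum model of acetonitrile are 16.6 kcal/mol (the phenyl member) and 14.3 kcal/mol (the bromo member); the difference comes to 2.3 kcal/mol, and the lower value belongs to the bromo member.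

The difference, the bromo member's reaction energy less the phenyl member's, is what a formal exchange would cost or give: the bromo member's reaction forwards together with the phenyl member's backwards.

The phenyl member's reaction energy shifts by +2.4 kcal/mol between the gas phase and the conductor-like model of acetonitrile; the bromo member's shifts by +1.8 kcal/mol; that takes the difference from -1.7 kcal/mol to -2.3 kcal/mol: a change of 0.6 kcal/mol.

The count for this class covers 320 pairs built from 264 reactions: by size, reaction energies shift by 2.3 kcal/mol in the median and differences change by 0.4 kcal/mol; eight in ten differences change by no more than 0.9 kcal/mol; a lower member is named in the gas phase in 192 pairs; in the conductor-like model of acetonitrile that member stays lower in 175, gives way in none, and the call is too close in 17; this pair was itself counted.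

On a further pair from this class, the difference in the gas phase is kept as the estimate in the conductor-like model of acetonitrile, with 0.9 kcal/mol either way covering eight cases out of ten; in 175 of the 192 ranked pairs the lower member stays the same; one reaction energy alone shifts by 2.3 kcal/mol in the median, at least double the 0.4 kcal/mol of a difference; whether the continuum model is right in itself, these counts do not say.

Carried over unchanged, this pair's difference would be off by 0.6 kcal/mol, within the 0.9 kcal/mol allowed; the bromo member stays the lower member, in the gas phase and in the conductor-like model of acetonitrile.

How often such an estimate holds was counted on some computed cases of the class; for further cases it may hold less often.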